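`CC(C)OC[CH2:8][C:7](=O)[CH:1]=[N+:9]=[N-:4]>>CC(C)OC[CH2:8][CH:1]=[C:7]=O.[N:9]#[N:4]`

`O=[C:7]([CH:1]=[N+:9]=[N-:4])[CH2:8]CC1CCC1>>[N:4]#[N:9].O=[C:7]=[CH:1][CH2:8]CC1CCC1`

The two reactions shown share their class: either one, taken from left to right as drawn, is a Wolff rearrangement.

The single change between the two structures is one group at the end of the chain: the isopropoxy member carries an isopropoxy group where the cyclobutyl member carries a cyclobutyl group, a four-membered carbon ring joined through one of its ring carbons. On the left-hand side of each reaction stands one molecule, a diazoketone: the carbonyl carbon C7 is bonded to the chain carbon C8 and to C1, and C1 bears one hydrogen and the diazo unit of N9 and N4. On the right-hand side stand two molecules, a ketene and dinitrogen. The bond changes are the same for both reactions. C8-C1 is new on the right-hand side, while C8-C7 and C1-N9 are gone. C7-C1, single on the left, rises to a double bond in the ketene. N9-N4, drawn double on the left, is drawn triple on the right, in the dinitrogen molecule. The changed group stands further off on each side: one methylene separates it from C8 in the diazoketone, and that methylene separates it from C8 in the ketene, where C8 is bonded to C1.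

What is compared throughout is the electronic reaction energy at B3LYP-D3(BJ)/def2-SVP; which member has the lower, that is the more negative, reaction energy is said only for differences above 1.0 kcal/mol; either member's reaction energy is a difference between the separate, relaxed molecules of the two sides: right-hand side less left-hand side; the same structures, those optimised in the gas phase, are used in both media.

For the reaction energy in the gas phase the calculation returns -22.9 kcal/mol for the isopropoxy member and -21.4 kcal/mol for the cyclobutyl member: the isopropoxy member is lower in reaction energy by 1.5 kcal/mol.

Taken in a conductor-like polarizable continuum model of acetonitrile, the reaction energy is -20.4 kcal/mol in the isopropoxy member's case and -18.5 kcal/mol in the cyclobutyl member's, so that the isopropoxy member lies 1.9 kcal/mol lower.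

Subtracting the isopropoxy member's reaction energy from the cyclobutyl member's gives the energy of a formal exchange: the cyclobutyl member's reaction forwards, the isopropoxy member's backwards.

The isopropoxy member's reaction energy shifts by +2.5 kcal/mol between the gas phase and the conductor-like model of acetonitrile; the cyclobutyl member's shifts by +2.9 kcal/mol; the difference reads +1.5 kcal/mol in the gas phase and +1.9 kcal/mol in the conductor-like model of acetonitrile and so changes by 0.4 kcal/mol.

From 108 reactions of this class 135 pairs were formed and counted: 0.6 kcal/mol is the median size of a difference's change, 2.5 kcal/mol that of a reaction energy's shift; in eight pairs out of ten the change is 1.0 kcal/mol or less; ranking is possible in the gas phase for 63 pairs: in the conductor-like model of acetonitrile the ranking comes out the same in 50, opposite in none, too close to call in 13; this pair is part of that count.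

For a pair of the class that was not counted, the difference in the gas phase is kept as the estimate in the conductor-like model of acetonitrile, with 1.0 kcal/mol either way covering eight cases out of ten; the lower member stays the lower in 50 of 63 pairs that can be ranked; one reaction energy alone shifts by 2.5 kcal/mol in the median, at least double the 0.6 kcal/mol of a difference; the accuracy of the continuum model is not what these counts test.

Held against that rule, this pair's difference changes by 0.4 kcal/mol, within the rule's 1.0 kcal/mol; in the gas phase as in the conductor-like model of acetonitrile, the lower reaction energy belongs to the isopropoxy member.

How often such an estimate holds was counted on some computed cases of the class; for further cases it may hold less often.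

B3LYP-D3(BJ)/def2-SVP puts the gas-phase reaction energies too high: on the same geometries ωB97M-V/def2-TZVP gives -34.0 kcal/mol for the isopropoxy member and -32.3 kcal/mol for the cyclobutyl member.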